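In the diene `FC(F)(F)[C:6]([CH:2]=[CH2:1])=[CH2:7]` the trifluoromethyl group sits on C6, right next to the methylene end C7, and C2 links C6 to the other methylene end, C1. The aldehyde `Fc1ccc(C[CH:5]=[O:9])cc1` carries a para-fluorobenzyl arm on its carbonyl carbon C5, which is double-bonded to O9. The step as drawn is `FC(F)(F)[C:6]([CH:2]=[CH2:1])=[CH2:7].Fc1ccc(C[CH:5]=[O:9])cc1>>Fc1ccc(C[C@H:5]2[CH2:7][C:6](C(F)(F)F)=[CH:2][CH2:1][O:9]2)cc1`. The step drawn here, read from left to right, is a hetero-Diels-Alder reaction of a diene with a heterodienophile. Two bonds form, C7-C5 and C1-O9, and they close a six-membered ring. C5-O9 drops to a single bond, C7-C6 and C2-C1 drop to single bonds, and C6-C2 rises to a double bond. The transition state is endo.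

The forecaster reasoned that the trifluoromethyl group drained electron density from the diene and that the carbonyl partner was itself electron-poor. Neither frontier orbital pairing should then be strongly favorable. A carbonyl group should also be a reluctant dienophile, with a strong pi bond to give up and an oxygen that would have to rehybridize. The forecaster expected a carbon-only cycloaddition to be strongly downhill. It reasoned that giving up the strong carbonyl pi bond for a weaker carbon-oxygen single bond would reduce that gain.

The setting, unless another is named: electronic energy, ωB97M-V/def2-TZVP//B3LYP-D3(BJ)/def2-SVP, the gas phase, with a barrier measured from the separated molecules. The calculation finds a barrier of 23.8 kcal/mol in electronic energy above the separated molecules at ωB97M-V/def2-TZVP//B3LYP-D3(BJ)/def2-SVP in the gas phase. On the height of this climb, the blind forecast of 31.0 kcal/mol for the barrier in electronic energy above the separated molecules at ωB97M-V/def2-TZVP//B3LYP-D3(BJ)/def2-SVP in the gas phase turned out 7.2 kcal/mol too high.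

Zero-point energy brings a barrier of 25.8 kcal/mol in electronic energy with zero-point energy above the separated molecules at ωB97M-V/def2-TZVP//B3LYP-D3(BJ)/def2-SVP in the gas phase. Enthalpy brings a barrier of 24.8 kcal/mol in enthalpy above the separated molecules at ωB97M-V/def2-TZVP//B3LYP-D3(BJ)/def2-SVP in the gas phase. Free energy brings a barrier of 40.1 kcal/mol in free energy (harmonic, 1 atm) above the separated molecules at ωB97M-V/def2-TZVP//B3LYP-D3(BJ)/def2-SVP in the gas phase. The treatment of low modes after Grimme places each vibration's entropy between that of a harmonic oscillator and that of a free rotor, the closer to the rotor the softer the vibration, while zero-point energy and enthalpy stay harmonic. This treatment yields a barrier of 40.8 kcal/mol in free energy (low modes after Grimme, 1 atm) above the separated molecules at ωB97M-V/def2-TZVP//B3LYP-D3(BJ)/def2-SVP in the gas phase. The standard state is the remaining choice. The harmonic treatment then gives a barrier of 38.2 kcal/mol in free energy (harmonic, 1 M) above the separated molecules at ωB97M-V/def2-TZVP//B3LYP-D3(BJ)/def2-SVP in the gas phase. The low-mode treatment gives a barrier of 38.9 kcal/mol in free energy (low modes after Grimme, 1 M) above the separated molecules at ωB97M-V/def2-TZVP//B3LYP-D3(BJ)/def2-SVP in the gas phase.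

The zero of the count is a separate matter. Counted from the complex that the two partners form, the electronic energy yields a barrier of 28.4 kcal/mol in electronic energy above the complex of the two partners at ωB97M-V/def2-TZVP//B3LYP-D3(BJ)/def2-SVP in the gas phase. With the same zero, free energy with low modes after Grimme yields a barrier of 32.4 kcal/mol in free energy (low modes after Grimme, 1 M) above the complex of the two partners at ωB97M-V/def2-TZVP//B3LYP-D3(BJ)/def2-SVP in the gas phase. Counted from the complex of the two partners the barrier in electronic energy at B3LYP-D3(BJ)/def2-SVP in the gas phase is 6.9 kcal/mol higher than counted from the separated molecules. The depth of the complex is no sharp number here: in a double-zeta basis close partners borrow each other's basis functions, and that lowers both the complex and the transition state by a few kcal/mol against the separated molecules.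

Where the step leads is the remaining question. The step has a reaction energy that comes to -24.6 kcal/mol in electronic energy between the minima at the two ends of the path at B3LYP-D3(BJ)/def2-SVP in the gas phase. The step shows a reaction energy that comes to -26.3 kcal/mol in electronic energy between the minima at the two ends of the path at ωB97M-V/def2-TZVP//B3LYP-D3(BJ)/def2-SVP in the gas phase. Next comes a reaction energy that comes to -32.0 kcal/mol in electronic energy between the separate, relaxed molecules of the two sides at ωB97M-V/def2-TZVP//B3LYP-D3(BJ)/def2-SVP in the gas phase. The blind forecast of -18.0 kcal/mol for the reaction energy in electronic energy between the separate, relaxed molecules of the two sides at ωB97M-V/def2-TZVP//B3LYP-D3(BJ)/def2-SVP in the gas phase turned out 14.0 kcal/mol too high.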